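`COC/[CH:9]=[CH:4]/[CH:2]=[CH2:8].FC(F)[CH:7]=[O:1]`

Question: what does a 2-furyl group on C9, in place of a methoxymethyl group, do to this ring closure and to its transition state?

The bonds at stake stand in `COC/[CH:9]=[CH:4]/[CH:2]=[CH2:8].FC(F)[CH:7]=[O:1]>>COC[C@H:9]1[CH:4]=[CH:2][CH2:8][C@H:7](C(F)F)[O:1]1`: C8-C7 and C9-O1 form. C2-C4 rises to a double bond, and C8-C2, C4-C9 and C7-O1 each drop to a single bond. The new ring holds six atoms: O1, C7, C8, C2, C4 and C9. The aldehyde `[O:1]=[CH:7]C(F)F` is common to both reactions. Its partner is the diene `[CH2:8]=[CH:2]/[CH:4]=[CH:9]/COC` in the methoxymethyl member and the diene `[CH2:8]=[CH:2]/[CH:4]=[CH:9]/c1ccco1` in the 2-furyl member. Only the group on C9 differs. That group stands on an atom that gains a bond, C9, the partner of O1 in the new linkage. C8, at the opposite end of the diene, carries only hydrogens. How high is the barrier in each member? How far has each new bond come at the transition state? What charge sits on C9?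

A word on the energies: unless something else is named, an energy here is an electronic energy at ωB97M-V/def2-TZVP on geometries from B3LYP-D3(BJ)/def2-SVP in the gas phase and a barrier is counted from the separated molecules. Turning to the barrier, in the calculation going from the 2-furyl member to the methoxymethyl member lowers the barrier in electronic energy above the separated molecules at ωB97M-V/def2-TZVP//B3LYP-D3(BJ)/def2-SVP in the gas phase by 1.7 kcal/mol, from 17.1 kcal/mol to 15.4 kcal/mol.

Each transition state comes next, and bond orders are Wiberg bond orders in the IAO basis and charges are IAO charges, at B3LYP-D3(BJ)/def2-SVP. The bond that C9 itself gains is C9-O1. How far has it come in each member? The share of its change in bond order that C9-O1 has made at the transition state of the methoxymethyl member, 29%, is larger than that at the transition state of the 2-furyl member, 23%. The other new bond joins the methylene end C8 to the aldehyde carbon C7. What share of its change has C8-C7 made? The share of its change in bond order that C8-C7 has made at the transition state of the 2-furyl member, 53%, is larger than that at the transition state of the methoxymethyl member, 46%. Comparing the two new bonds within one member, C8-C7 is further along than C9-O1 at the transition state of the methoxymethyl member, and at the transition state of the 2-furyl member, C8-C7 is further along than C9-O1. Where on the path do these structures stand? The transition state is early in both members.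

The charges come next, at the atom that carries the group. The charge on C9 at the transition state of the 2-furyl member, -0.03 e, is more negative than that at the transition state of the methoxymethyl member, 0.00 e. What of the oxygen? The calculation sets a charge of -0.47 e on O1 at the transition state of the methoxymethyl member beside a charge of -0.49 e on O1 at the transition state of the 2-furyl member. At the other pair of reacting atoms, the two members are about the same in the charge on C8 and the charge on C7, all at the transition state.

Where does the step end, with the six-membered ring closed? The reaction energy in electronic energy between the separate, relaxed molecules of the two sides at ωB97M-V/def2-TZVP//B3LYP-D3(BJ)/def2-SVP in the gas phase for the 2-furyl member, -30.6 kcal/mol, is higher than that for the methoxymethyl member, -35.2 kcal/mol. And how do the two barriers stand at the method used for the geometries? The calculation has it that the barrier in electronic energy above the separated molecules at B3LYP-D3(BJ)/def2-SVP in the gas phase for the 2-furyl member, 10.9 kcal/mol, is higher than that for the methoxymethyl member, 8.0 kcal/mol.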